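`C/[C:4]([CH:7]=O)=[C:5](\C)[CH2:6]O`

Two carbon-carbon single bonds have to go and one has to be made: C6-C5 breaks, C4-C7 breaks, and C6-C7 forms. The reactant `C/[C:4]([CH:7]=O)=[C:5](\C)[CH2:6]O` is an alkene in which C4 carries a methyl group and the aldehyde carbon C7, while C5 carries a methyl group and the hydroxymethyl carbon C6. When both substituent carbons leave the alkene and join each other, they make up the hydroxy aldehyde `O=[CH:7][CH2:6]O`. What stays is the pair C4 and C5, each still holding its methyl group; the drawn double bond between them becomes the triple bond of `C[C:4]#[C:5]C`. One molecule thus gives two. At the saddle point the reacting atoms C4, C5, C6 and C7 form a ring of four atoms, closed by the bond that is being made.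

The structures alone tell which bonds change; they give no energy. How high is the barrier of such a fragmentation, and what does the step cost from one end of the path to the other? A convention is needed for any answer: what follows is electronic energy at B3LYP-D3(BJ)/def2-SVP in the gas phase wherever nothing else is named, with each barrier counted from the minimum at the reactant end of the path. The saddle point and the minima on both sides were optimised there, and every other level named below is a single point on those structures.

For the climb, the optimisation's own level yields a barrier in electronic energy above the minimum at the reactant end of the path at B3LYP-D3(BJ)/def2-SVP in the gas phase that comes to 98.9 kcal/mol. Across the whole step it returns a reaction energy of 34.2 kcal/mol in electronic energy between the minima at the two ends of the path at B3LYP-D3(BJ)/def2-SVP in the gas phase.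

How does the number differ once the level is exchanged? With the dispersion term left out, the calculation finds a barrier in electronic energy above the minimum at the reactant end of the path at B3LYP/def2-SVP//B3LYP-D3(BJ)/def2-SVP in the gas phase that comes to 98.4 kcal/mol. As for the difference, in electronic energy in the gas phase, the change from B3LYP-D3(BJ)/def2-SVP to B3LYP/def2-SVP//B3LYP-D3(BJ)/def2-SVP moves the barrier, counted from the minimum at the reactant end of the path, by 0.6 kcal/mol, which counts as about the same. The step itself then comes with a reaction energy of 31.9 kcal/mol in electronic energy between the minima at the two ends of the path at B3LYP/def2-SVP//B3LYP-D3(BJ)/def2-SVP in the gas phase.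

The remaining level differs in both method and basis set. Here the single points lead to a barrier in electronic energy above the minimum at the reactant end of the path at ωB97M-V/def2-TZVP//B3LYP-D3(BJ)/def2-SVP in the gas phase that comes to 98.9 kcal/mol. Between the ends of the path they give a reaction energy of 31.4 kcal/mol in electronic energy between the minima at the two ends of the path at ωB97M-V/def2-TZVP//B3LYP-D3(BJ)/def2-SVP in the gas phase. Against the level of the geometries, in electronic energy in the gas phase, the change from B3LYP-D3(BJ)/def2-SVP to ωB97M-V/def2-TZVP//B3LYP-D3(BJ)/def2-SVP moves the barrier, counted from the minimum at the reactant end of the path, by 0.1 kcal/mol, which counts as about the same.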